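Picture what the forecaster had to work with: two drawn molecules, the list of bonds that change, and the question. What was missing? Every computed length, every energy, every bond order. You are in the same seat for the next few minutes, so look at the drawings with me.

To name the players, partner A is `C=C[C:2]#[N+:4][O-:3]`, which bears C2, O3 and N4, and partner B is `[CH2:9]=[C:7](F)C(=O)OC`, which bears C7 and C9. The whole step reads `C=C[C:2]#[N+:4][O-:3].COC(=O)[C:7](F)=[CH2:9]>>C=C[C:2]1=[N:4][O:3][C@@:7](F)(C(=O)OC)[CH2:9]1`. In partner A, C2 is triply bonded to N4, and N4 carries a formal positive charge next to the formally negative O3; a vinyl group hangs on C2. In partner B, C9 is a plain methylene end, while C7 bears both the fluorine and the ester group. C2-C9 forms and O3-C7 forms, so a five-membered ring of the product closes, and nothing is split off.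

How did the forecaster go on from there? The forecaster reasoned that the two new bonds would be made in one pericyclic event with no intermediate. It reasoned that the fluorine and the ester group pull density out of the alkene, and that C9 would be the more exposed and more electrophilic end. The forecaster mistakenly thought that C2 carries the largest share of the nucleophilic orbital of partner A (in a nitrile oxide the oxygen does), so the contact of C2 with C9 was expected to be the shorter one at the saddle point. The oxygen end was expected to stay further out, since the forecaster likewise mistook O3, in fact the nucleophilic end, for the weaker nucleophile, and judged C7 the more encumbered carbon. On the energy, the forecaster argued that additions of this kind should be quick and that the substituents on the alkene should help. It reasoned that the groups on C7 and the s-cis arrangement of the ester carbonyl against the reacting double bond would push the other way, and that counting from the complex would add something on top. Both new bonds were expected to be long still against their final lengths, so the forecaster pictured an early saddle point.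

Now the optimised structure. Where does the carbon-carbon contact stand? The saddle point, with the reacting atoms in a ring of five, has a C2-C9 distance of 2.17 Å at the transition state, against a C2-C9 distance of 1.50 Å at the product end of the path. The blind forecast of 2.20 Å for C2-C9 at the transition state came out 0.03 Å too long, which counts as a hit. And the oxygen end? There the geometry shows an O3-C7 distance of 2.44 Å, to be set beside an O3-C7 distance of 1.41 Å at the product end of the path. On that second contact, the blind forecast of 2.45 Å for O3-C7 at the transition state came out 0.01 Å too long, which counts as a hit.

The vibration that carries the system across is a single imaginary frequency of 406i cm-1, and in it C2-C9 makes up 76% of the stretching of the two forming bonds in the imaginary mode.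

How far have the bonds come? A word on terms before you read on: by bond order is meant the Wiberg bond order in the IAO basis, by charge the IAO charge, at B3LYP-D3(BJ)/def2-SVP. In the computed wavefunction C2-C9 stands at 31% of its change in bond order at the transition state, and O3-C7 stands at 16% of its change in bond order. As a mean, the two forming bonds have made 23% of their change in bond order on average. The old multiple bonds can be asked too: the analysis returns a bond order of 2.04 for C2-N4 and a bond order of 1.57 for C9-C7. As to the place of the saddle point on the path, the blind forecast that the transition state would be early holds: the saddle point is early.

That leaves the energies. Keep the convention in mind: what follows is electronic energy at ωB97M-V/def2-TZVP on geometries from B3LYP-D3(BJ)/def2-SVP in the gas phase wherever nothing else is named, with each barrier counted from the complex of the two partners. What lies at the end of the path? The ring closure comes with a reaction energy in electronic energy between the minima at the two ends of the path at ωB97M-V/def2-TZVP//B3LYP-D3(BJ)/def2-SVP in the gas phase that comes to -51.0 kcal/mol. How high is the climb to the saddle point? Across the methods, keeping the structures of the saddle point and of the minima on both sides as B3LYP-D3(BJ)/def2-SVP gave them, the barrier in electronic energy above the complex of the two partners in the gas phase is 12.3 kcal/mol at B3LYP-D3(BJ)/def2-SVP, 12.7 kcal/mol at B3LYP/6-31G(d), 17.3 kcal/mol at M06-2X/6-311+G(d,p), 15.9 kcal/mol at ωB97X-D/6-311+G(d,p) and 15.9 kcal/mol at ωB97M-V/def2-TZVP. For the height of that climb, the blind forecast of 14.5 kcal/mol for the barrier in electronic energy above the complex of the two partners at ωB97M-V/def2-TZVP//B3LYP-D3(BJ)/def2-SVP in the gas phase came out 1.4 kcal/mol too low, which counts as a hit.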